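What could the forecaster see? The structures, the bonds that change, the level and the medium. It saw no number of the calculation. I write the step down as drawn, because everything begins there: `c1c[c:6]([cH:1][cH:3]c1C1=NC(/C(S1)=C/c1ccc(OC)cc1)=O)N.F[C:8](F)F>>[CH:3]1[C@H:1]([C:6](=CC=C1C1=NC(/C(=C/c2ccc(OC)cc2)S1)=O)N)[C:8](F)(F)F`

What happens here is an attack of a small carbon radical at a ring carbon of a six-membered aromatic ring.

I fix the atoms first. C8 is the radical carbon, and it carries three fluorines. C1 is a ring carbon with one hydrogen. Its ring neighbours are C3 and C6. C6 bears the amino group. The six-membered ring hangs on the carbon of the five-membered ring that sits between sulfur and nitrogen. C1-C8 is the one bond that forms. Nothing breaks as drawn. In the product, C3-C1 and C1-C6 are drawn as single bonds, and C3 is drawn as the radical centre.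

Now I follow the forecaster's reasoning. The forecaster reasoned that the radical was strongly electrophilic. It thought the amino group would raise the coefficient of the highest occupied orbital at the ortho carbons. The forecaster judged that this would suit the polar match. The forecaster thought of the same addition to plain benzene. It expected the amino group to lower that barrier through charge transfer from ring to radical. It expected attraction between the large, polarizable substrate and the radical to lower the energy as well. The forecaster guessed a positive electronic barrier. It expected a clearly exothermic step because a strong carbon-carbon bond should form. The forecaster reasoned that such a step should have a reactant-like transition state. It expected the forming C1-C8 bond to stand at some distance from its final length there.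

I turn to the calculation. The zero is the separate molecules, in gas-phase electronic energy. OrbMol v2 (a neural network potential) produced the energies and structures.

The two sides come first. Between them I write down a reaction energy that comes to -23.7 kcal/mol between the separate, relaxed molecules of the two sides.

How high is the climb? The computation yields a barrier that comes to 2.1 kcal/mol. The blind forecast of 2.0 kcal/mol for the barrier proved 0.1 kcal/mol too low. A single starting conformer lies behind the barrier.

I take the ring bonds at C1 next. The reactant has C3-C1 of length 1.38 Å at the reactant end and C1-C6 measuring 1.40 Å at the path's start. The transition state has C3-C1 measuring 1.40 Å at the saddle and C1-C6 measuring 1.42 Å at the saddle point. The product has C3-C1 of length 1.50 Å in the path's last minimum and C1-C6 measuring 1.51 Å at the product end.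

One bond remains, the new one. The optimised product has C1-C8 of length 1.54 Å at the path's end. The saddle point has a C1-C8 separation of 2.23 Å in the transition structure. The forecast of 2.35 Å for C1-C8 lay 0.12 Å too long. The potential imitates ωB97M-V with def2-TZVPD. The energy of the separated reactants was raised by four tenths of a kcal/mol, to match DFT on similar steps.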